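`Cl[C:5]1=[CH:2][CH2:3][C:1](=[O:7])[CH2:9]1>>[O+:7]#[C-:1].Cl[C:5]([CH:2]=[CH2:3])=[CH2:9]`

`Fc1cc(F)cc([C:5]2=[CH:2][CH2:3][C:1](=[O:7])[CH2:9]2)c1>>[O+:7]#[C-:1].Fc1cc(F)cc([C:5]([CH:2]=[CH2:3])=[CH2:9])c1`

The two reactions shown share their class: either one, taken from left to right as drawn, is a cheletropic loss of carbon monoxide from a cyclic ketone to a diene.

Common to the chloro member and the 3,5-difluorophenyl member is the skeleton: on the left-hand side stands a single molecule, a five-membered cyclic ketone with one carbon-carbon double bond in its ring, and on the right-hand side stand two molecules, carbon monoxide and an open-chain diene. On the left-hand side, the carbonyl carbon C1 is bonded to C3 and C9 and carries O7. C3-C1 and C9-C1 break, and on the right-hand side C1 is bonded to O7 alone, by a triple bond in place of the double bond of the ketone. C3-C2 rises to a double bond, C5-C9 rises to a double bond, and C2-C5 drops to a single bond. No two atoms unbonded on the left-hand side are bonded on the right-hand side. The one group changed is the substituent on C5: a chlorine atom in the chloro member, a 3,5-difluorophenyl ring in the 3,5-difluorophenyl member. It sits on C5 on both sides, on an atom whose bonds to C2 and C9 change. C5 is an end of neither breaking bond; its neighbour C9 is an end of one, and C3, one atom beyond its neighbour C2, is an end of the other.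

Structures are not part of the comparison: reactants and products are those optimised at B3LYP-D3(BJ)/def2-SVP for both levels; gas phase and electronic energy are common to the four reaction energies; both reaction energies are defined alike: the difference between the separate, relaxed molecules of the two sides, with the left-hand side subtracted; reaction energies are ranked with their signs, the more negative being the lower, and not ranked at 1.0 kcal/mol or less apart.

At B3LYP/def2-SVP, 25.2 kcal/mol is computed as the reaction energy of the chloro member, 29.4 kcal/mol as that of the 3,5-difluorophenyl member, so that the chloro member lies 4.2 kcal/mol lower.

At B3LYP-D3(BJ)/def2-SVP the chloro member shows a reaction energy of 28.3 kcal/mol, the 3,5-difluorophenyl member one of 32.1 kcal/mol; the difference comes to 3.8 kcal/mol, and the lower value belongs to the chloro member.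

Subtracting the chloro member's reaction energy from the 3,5-difluorophenyl member's gives the energy of a formal exchange: the 3,5-difluorophenyl member's reaction forwards, the chloro member's backwards.

On going from B3LYP/def2-SVP to B3LYP-D3(BJ)/def2-SVP the reaction energy of the chloro member shifts by +3.1 kcal/mol, the one of the 3,5-difluorophenyl member by +2.7 kcal/mol: the difference goes from +4.2 kcal/mol to +3.8 kcal/mol, a change of 0.4 kcal/mol.

In this class, where 320 pairs of 264 reactions are counted, the median shift of a reaction energy is 3.9 kcal/mol in size, the median change of a difference 0.2 kcal/mol; eight in ten differences change by 0.4 kcal/mol or less; ranking is possible at B3LYP/def2-SVP for 192 pairs: at B3LYP-D3(BJ)/def2-SVP the ranking comes out the same in 178, opposite in none, too close to call in 14; the pairs counted for the class include this pair.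

For a pair of the class that was not counted, the difference at B3LYP/def2-SVP is kept as the estimate at B3LYP-D3(BJ)/def2-SVP, with 0.4 kcal/mol either way covering eight cases out of ten; the ranking is kept in 178 of 192 ranked pairs; a difference changes by 0.2 kcal/mol in the median, a reaction energy on its own shifts by 3.9 kcal/mol: at least twice as much; whether either level is right in itself, these counts do not say.

In this pair the difference changes by 0.4 kcal/mol, within the rule's 0.4 kcal/mol; the chloro member stays the lower member, at B3LYP/def2-SVP and at B3LYP-D3(BJ)/def2-SVP.

How often such an estimate holds was counted on some computed cases of the class; for further cases it may hold less often.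

For steps of this kind the more reliable ωB97M-V/def2-TZVP puts the reaction energy about 5 kcal/mol lower than B3LYP-D3(BJ)/def2-SVP does.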